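Bonds to make and break in `C/C(c1cccnc1)=[C:2]1\[CH2:8][C:5](=O)[O:1]1>>CC(c1cccnc1)=[C:2]=[CH2:8].O=[C:5]=[O:1]`: C8-C5 and O1-C2 break, and no new pair of atoms gets joined. As drawn, from left to right, this step is a loss of carbon dioxide from a 4-alkylidene beta-lactone to an allene. The left side is one molecule, a four-membered lactone whose alkylidene arm holds a methyl group and a pyridine ring, the ring attached through a carbon meta to its nitrogen. In the lactone, O1 is the ring oxygen and C5 the carbonyl carbon, which also carries the second, doubly bound oxygen. C8 is the ring methylene, with two hydrogens, and stands between C2 and C5. C2 is the ring carbon of the exocyclic double bond. The two breaking bonds lie opposite each other in the lactone ring, which splits into the atom pairs C8-C2 and C5-O1. The right side is two molecules. One is the allene, with C2 as its central carbon and C8 as its methylene end; C8-C2 rises to a double bond, and C2 carries two double bonds on this side. The other is carbon dioxide, built from C5, O1 and the old carbonyl oxygen; C5-O1 rises to a double bond.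

The two reaction energies told here are taken between the separate, relaxed molecules of the two sides, as the product side's energy less the reactant side's; energies, geometries and harmonic frequencies alike come from B3LYP-D3(BJ)/def2-SVP, gas phase; in this class one molecule becomes two; each species counts as an ideal gas at 1 atm, 298.15 K. In electronic energy the reaction energy is 0.9 kcal/mol, in free energy -13.4 kcal/mol: this step's correction comes to -14.3 kcal/mol. By itself the entropy term is -12.1 kcal/mol: each of the two products has translation and rotation of its own, where the one reactant had a single share; beside the entropy term stands -2.2 kcal/mol of zero-point energy and thermal enthalpy. Over all 8,144 computed steps in which one molecule becomes two, whatever their class, none larger than 24 non-hydrogen atoms, the correction has a median of -15.1 kcal/mol, and four in five lie between -17.1 kcal/mol and -13.3 kcal/mol; so a step of no known class is estimated by its electronic reaction energy less 15.1 kcal/mol, with 2.0 kcal/mol as the margin. That margin comes from the steps counted, most of which lose a small molecule, and does not hold for every class: many steps that split a molecule take off about 18 kcal/mol. Set apart as this class, 60 counted steps show a median correction of -14.1 kcal/mol, with -14.3 kcal/mol to -13.6 kcal/mol for four in five; the step told here stands at the lower end of that range. On a further step of the class the estimate of the reaction energy in free energy is its electronic reaction energy less 14.1 kcal/mol, give or take 0.5 kcal/mol, that range's farthest reach from its median; what the margin covers is the correction's spread, not the error of a reaction energy. Worked on this step, the rule by the count of molecules gives -14.2 kcal/mol; computed: -13.4 kcal/mol; 0.8 kcal/mol apart, inside the count's margin of 2.0 kcal/mol. By the class's rule the estimate is 0.9 kcal/mol less 14.1 kcal/mol, or -13.2 kcal/mol: a gap of 0.2 kcal/mol to the computed -13.4 kcal/mol, inside that rule's margin of 0.5 kcal/mol; of the two the class's rule lands nearer.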